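Question: which bonds have to be made and broken in `C[C@H:7]1[C:2](=[O:8])[CH2:6][CH:4]=[C:1]1c1ccc(Br)cc1>>C/[CH:7]=[C:1](/c1ccc(Br)cc1)[CH:4]=[CH2:6].[C-:2]#[O+:8]`, and what stands on each side? The step drawn here, read from left to right, is a cheletropic loss of carbon monoxide from a cyclic ketone to a diene. C7-C2 and C6-C2 are the two bonds that break, and they are the two ring bonds of the carbonyl carbon C2. Between atoms that were apart in the ketone, no new bond forms. C7-C1 rises to a double bond and C4-C6 rises to a double bond, while C1-C4 drops to a single bond. The left side is one molecule, `C[C@H:7]1[C:2](=[O:8])[CH2:6][CH:4]=[C:1]1c1ccc(Br)cc1`, a ketone in a five-membered ring that also holds one carbon-carbon double bond. Its ring runs C2, C6, C4, C1, C7 and back to C2. The right side is two molecules. One is the open-chain diene `[CH2:6]=[CH:4]/[C:1](=[CH:7]\C)c1ccc(Br)cc1`, whose chain reads C7, C1, C4, C6. The other is carbon monoxide, `[C-:2]#[O+:8]`, made of C2 and O8. C2-O8 is double in the ketone and triple in carbon monoxide, with a formal negative charge on C2 and a formal positive charge on O8. C7 carries a methyl group and one hydrogen, and it is a stereocentre in the ketone. C1 carries a phenyl ring with bromine in the para position. C4 carries one hydrogen, and C6 is a methylene carbon on both sides. A reaction energy is the difference between the separate, relaxed molecules of the two sides; the comparison is of electronic energies in the gas phase; the geometries come from B3LYP-D3(BJ)/def2-SVP and stay the same at both levels. At B3LYP/def2-SVP this step's reaction energy is 27.7 kcal/mol; at B3LYP-D3(BJ)/def2-SVP it is 31.6 kcal/mol, a shift of +3.9 kcal/mol. Over 454 counted steps of this class, the median shift is +3.7 kcal/mol, with eight of ten between +2.7 kcal/mol and +4.2 kcal/mol; this step is among those counted and lies inside that span. On a further step of the class, the reaction energy at B3LYP-D3(BJ)/def2-SVP is estimated as the one at B3LYP/def2-SVP plus 3.7 kcal/mol, usually to within 1.0 kcal/mol, as far as that span reaches from the median; such a margin covers the move from one level to the other and says nothing of the error left at the second. On this step: 27.7 kcal/mol plus 3.7 kcal/mol gives 31.4 kcal/mol; at B3LYP-D3(BJ)/def2-SVP the calculation gives 31.6 kcal/mol, 0.2 kcal/mol away, inside the margin.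

How often such an estimate holds was counted on some computed cases of the class; for further cases it may hold less often.

This step's reaction energy is better taken from ωB97M-V/def2-TZVP, which on the same geometries gives +26.5 kcal/mol.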